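I start from the drawing: `CC(=O)OCc1ccc(/[N:3]=[C:9](\C)[N:7]=[N+:8]=[N-:6])cc1>>CC(=O)OCc1ccc(-[n:3]2[c:9](C)[n:7][n:8][n:6]2)cc1`. N3 carries a benzene ring, and the para position of that ring holds a methylene bearing an acetate ester group. C9 carries a methyl group, has a double bond to N3 and a single bond to N7. N7 starts a chain of three nitrogens, N7, N8 and N6, with a formal positive charge on N8 and a formal negative charge on N6. N3-N6 forms. That closes a ring. I count the ring in the product: five atoms, four nitrogens and one carbon.

The step drawn here, read from left to right, is an azide-tetrazole ring closure.

How high is the barrier? What number do I get for each kind of energy? What do other levels give on the same geometries? What does a continuum medium do to it? I need a convention first. Energies are given in electronic energy at ωB97M-V/def2-TZVP//B3LYP-D3(BJ)/def2-SVP in the gas phase, unless something else is named, and a barrier is counted from the minimum at the reactant end of the path. The saddle point stands at a 14.9 kcal/mol barrier in electronic energy above the minimum at the reactant end of the path at ωB97M-V/def2-TZVP//B3LYP-D3(BJ)/def2-SVP in the gas phase. I take that as my reference and keep this saddle point for everything below.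

Now I walk through the kinds of energy. Zero-point energy brings me to a 14.4 kcal/mol barrier in electronic energy with zero-point energy above the minimum at the reactant end of the path at ωB97M-V/def2-TZVP//B3LYP-D3(BJ)/def2-SVP in the gas phase. For enthalpy I write down a 13.9 kcal/mol barrier in enthalpy above the minimum at the reactant end of the path at ωB97M-V/def2-TZVP//B3LYP-D3(BJ)/def2-SVP in the gas phase. The free energy comes next, with a 15.0 kcal/mol barrier in free energy (harmonic, 1 atm) above the minimum at the reactant end of the path at ωB97M-V/def2-TZVP//B3LYP-D3(BJ)/def2-SVP in the gas phase. With the low modes treated separately, I have a 14.9 kcal/mol barrier in free energy (low modes after Grimme, 1 atm) above the minimum at the reactant end of the path at ωB97M-V/def2-TZVP//B3LYP-D3(BJ)/def2-SVP in the gas phase.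

One more choice remains. The standard state of a free energy in a dissolved system is the reference concentration at which each species is counted. On that footing I note a 15.0 kcal/mol barrier in free energy (harmonic, 1 M) above the minimum at the reactant end of the path at ωB97M-V/def2-TZVP//B3LYP-D3(BJ)/def2-SVP in the gas phase. With the low-mode treatment as well, I note a 14.9 kcal/mol barrier in free energy (low modes after Grimme, 1 M) above the minimum at the reactant end of the path at ωB97M-V/def2-TZVP//B3LYP-D3(BJ)/def2-SVP in the gas phase.

Now I hold the geometries and change the level. With the saddle point and the minima on both sides kept as optimised at B3LYP-D3(BJ)/def2-SVP, the barrier in electronic energy above the minimum at the reactant end of the path in the gas phase comes to 14.2 kcal/mol at B3LYP-D3(BJ)/def2-SVP, 12.2 kcal/mol at B3LYP-D3(BJ)/6-31G(d), 16.7 kcal/mol at M06-2X/6-311+G(d,p), 17.8 kcal/mol at M06-2X/def2-TZVP and 14.9 kcal/mol at ωB97M-V/def2-TZVP. I compare each with the level of the geometry. For the first comparison, going from B3LYP-D3(BJ)/def2-SVP to B3LYP-D3(BJ)/6-31G(d)//B3LYP-D3(BJ)/def2-SVP, in electronic energy in the gas phase, lowers the barrier, counted from the minimum at the reactant end of the path, by 2.0 kcal/mol. For the second, going from B3LYP-D3(BJ)/def2-SVP to M06-2X/6-311+G(d,p)//B3LYP-D3(BJ)/def2-SVP, in electronic energy in the gas phase, raises the barrier, counted from the minimum at the reactant end of the path, by 2.5 kcal/mol. For the third, going from B3LYP-D3(BJ)/def2-SVP to M06-2X/def2-TZVP//B3LYP-D3(BJ)/def2-SVP, in electronic energy in the gas phase, raises the barrier, counted from the minimum at the reactant end of the path, by 3.6 kcal/mol.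

The continuum models come last, one at a time. My first entry is that going from the gas phase to a conductor-like polarizable continuum model of acetonitrile at B3LYP-D3(BJ)/def2-SVP, in electronic energy, moves the barrier, counted from the minimum at the reactant end of the path, by 0.5 kcal/mol, which counts as about the same. My second entry is that going from the gas phase to the SMD (solvation model based on density) continuum model of acetonitrile at B3LYP-D3(BJ)/def2-SVP, in electronic energy, lowers the barrier, counted from the minimum at the reactant end of the path, by 1.3 kcal/mol. My third entry is that going from the gas phase to a conductor-like polarizable continuum model of toluene at B3LYP-D3(BJ)/def2-SVP, in electronic energy, moves the barrier, counted from the minimum at the reactant end of the path, by 0.3 kcal/mol, which counts as about the same. My fourth entry is that going from the gas phase to the SMD (solvation model based on density) continuum model of toluene at B3LYP-D3(BJ)/def2-SVP, in electronic energy, moves the barrier, counted from the minimum at the reactant end of the path, by 1.0 kcal/mol, which counts as about the same.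

Where does the step lead? The step has a -11.8 kcal/mol reaction energy in electronic energy between the minima at the two ends of the path at B3LYP-D3(BJ)/def2-SVP in the gas phase. The step ends with a -18.0 kcal/mol reaction energy in electronic energy between the minima at the two ends of the path at ωB97M-V/def2-TZVP//B3LYP-D3(BJ)/def2-SVP in the gas phase.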